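The question: in the step `c12nc([nH]c(c1cccc2)=O)-c1[nH]c2ccccc2c1[CH:6]=[O:1].[C:7]1N(C)C(C)=C(C)N1C.CO>>[nH]1c(=O)c2c(cccc2)nc1-c1c(c2c(cccc2)[nH]1)[C@@H:6]([O-:1])[c:7]1n(C)c(c([n+]1C)C)C.CO`, which bonds change, what does the transition state look like, and how high is the barrier?

C6-C7 forms, joining the aldehyde carbon C6 of the substrate to the divalent carbon C7 of the tetramethylimidazolylidene. O1-C6 turns into a single bond, and in the product O1 carries a formal negative charge. The step is an addition of an N-heterocyclic carbene to an aldehyde, with methanol beside the oxygen.

Next, the groups on the reacting atoms. C6 bears one hydrogen and stands on the indole ring of the substrate, and the adjacent ring carbon carries the quinazolinone. The tetramethylimidazolylidene is a five-membered ring. C7 stands in it between two nitrogens, each with a methyl group, and the other two ring carbons carry methyl groups too. In the product this ring bears a formal positive charge, and C6 is a stereocentre bonded to O1, C7, hydrogen and the indole ring. The methanol is drawn unchanged on both sides.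

For the questions on bond change, Wiberg bond orders are those of GFN2-xTB. How long is the forming bond at the saddle point, and what is its bond order? The computation shows C6-C7 measuring 2.13 Å at the saddle, with a C6-C7 bond order of 0.35. What has become of the carbonyl bond in the same structure? It shows an O1-C6 bond order of 1.59. And the new bond in the product? Here the optimised structure shows a C6-C7 length of 1.52 Å at the product end.

How high does the barrier lie, and where does the step finish? Counting starts at the reactant-side minimum, with gas-phase electronic energy; in that minimum the molecules form a single complex. Behind both energies and geometries stands OrbMol v2, a neural network potential. The potential was fitted to ωB97M-V/def2-TZVPD. A small network taught on like steps at the potential's target DFT level adjusted the electronic energies and left the geometries unchanged. The climb comes out as a 6.6 kcal/mol barrier. For the step as a whole, the calculation returns a -9.2 kcal/mol reaction energy between the path's two minima, the products staying together as one complex. The barrier is counted from one conformer and arrangement of the partners, and a lower one may exist. Not drawn is a hydrogen bond at all three points, from a hydroxyl hydrogen of the methanol to O1.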